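I start from the bonds: in `O=[N+]([O-])c1ccc([N:2]=[N+:4]=[N-:5])cc1.COC(=O)C[C:9]#[CH:3]>>COC(=O)C[c:9]1[n:5][n:4][n:2](-c2ccc([N+](=O)[O-])cc2)[cH:3]1`, N2-C3 and N5-C9 have to form, and no bond has to break. The step drawn here, read from left to right, is a 1,3-dipolar cycloaddition of an azide to an alkyne.

I read the structures next. The azide chain runs N2, N4, N5. N2 carries the benzene ring with the nitro group, and N5 is the open end of the chain. The alkyne joins C3 to C9 by a triple bond. C3 carries the hydrogen. C9 carries the methylene, and the ester group stands on that methylene. Each new bond joins one end of the azide chain to one alkyne carbon. N4 takes no new bond. The product therefore has a five-membered ring, made of C3, C9, N5, N4 and N2.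

Now I settle the structures. The saddle point and the minima on both sides were optimised at B3LYP-D3(BJ)/def2-SVP, and each other level here is a single point on those geometries. The level is B3LYP-D3(BJ)/def2-SVP in the gas phase, the energies are given in electronic energy and a barrier is counted from the separated molecules, unless something else is named. How high is the barrier at the geometry's own level? What do the two other levels give? What separates each of them from the geometry's own level?

I begin at the geometry's own level, and the calculation has a barrier that comes to 12.7 kcal/mol in electronic energy above the separated molecules at B3LYP-D3(BJ)/def2-SVP in the gas phase. I write that down as my reference. Next comes the second level, with a barrier that comes to 11.2 kcal/mol in electronic energy above the separated molecules at B3LYP-D3(BJ)/6-31G(d)//B3LYP-D3(BJ)/def2-SVP in the gas phase. The third level closes the set, with a barrier that comes to 19.2 kcal/mol in electronic energy above the separated molecules at M06-2X/6-311+G(d,p)//B3LYP-D3(BJ)/def2-SVP in the gas phase.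

Now I turn to the whole step, from the two molecules to the ring, and I keep the same order of levels. The geometry's own level yields a reaction energy of -74.0 kcal/mol in electronic energy between the separate, relaxed molecules of the two sides at B3LYP-D3(BJ)/def2-SVP in the gas phase. The second level yields a reaction energy of -75.8 kcal/mol in electronic energy between the separate, relaxed molecules of the two sides at B3LYP-D3(BJ)/6-31G(d)//B3LYP-D3(BJ)/def2-SVP in the gas phase. The third yields a reaction energy of -73.0 kcal/mol in electronic energy between the separate, relaxed molecules of the two sides at M06-2X/6-311+G(d,p)//B3LYP-D3(BJ)/def2-SVP in the gas phase.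

Back to the barrier and my reference, one level at a time. I take the second level: from B3LYP-D3(BJ)/def2-SVP to B3LYP-D3(BJ)/6-31G(d)//B3LYP-D3(BJ)/def2-SVP the barrier, counted from the separated molecules, falls by 1.5 kcal/mol; both barriers are in electronic energy in the gas phase. Then I take the third: from B3LYP-D3(BJ)/def2-SVP to M06-2X/6-311+G(d,p)//B3LYP-D3(BJ)/def2-SVP the barrier, counted from the separated molecules, rises by 6.5 kcal/mol; both barriers are in electronic energy in the gas phase.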